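Look first at what sits on the reacting atoms. In the azide `CC[N:8]=[N+:9]=[N-:5]` you find an ethyl group on N8, while N9 is the middle nitrogen of the chain and N5 is its free end. In the alkyne `COC(=O)CC[C:7]#[CH:1]` the end carbon C1 carries one hydrogen. Its neighbour C7 carries two methylene groups, and behind them stands the methyl ester group. Now write the whole step: `CC[N:8]=[N+:9]=[N-:5].COC(=O)CC[C:7]#[CH:1]>>CC[n:8]1[n:9][n:5][cH:1][c:7]1CCC(=O)OC`. Which bonds are new? They are N8-C7 and N5-C1. The product `CCn1nncc1CCC(=O)OC` holds a ring of five atoms, with the ethyl group and the ester chain on neighbouring ring atoms.

The step drawn here, read from left to right, is a 1,3-dipolar cycloaddition of an azide to an alkyne.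

What would you forecast from these drawings alone? The forecaster reasoned that neither partner was activated. It judged the ester group too far from C7 to conjugate with the triple bond. The chain was expected to behave as a plain alkyl substituent, and the ethyl group should give no electronic bias. The forecaster concluded that nothing in either partner should ease the climb. For the far end of the step, the forecaster reasoned that two pi bonds were traded for two new single bonds. It expected the new ring to add stabilisation of its own.

So how high is the barrier? First you need the convention: unless something else is named, barriers are counted from the separated molecules and given in electronic energy, in the gas phase, at ωB97M-V/def2-TZVP//B3LYP-D3(BJ)/def2-SVP. The calculation arrives at a barrier that comes to 19.2 kcal/mol above the separated molecules, in electronic energy at ωB97M-V/def2-TZVP//B3LYP-D3(BJ)/def2-SVP in the gas phase.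

The blind forecast of 23.0 kcal/mol for the barrier in electronic energy above the separated molecules at ωB97M-V/def2-TZVP//B3LYP-D3(BJ)/def2-SVP in the gas phase came out 3.8 kcal/mol too high.

What happens if you keep the geometries and change the level? Keeping the structures of the saddle point and of the minima on both sides as B3LYP-D3(BJ)/def2-SVP gave them, the barrier in electronic energy above the separated molecules in the gas phase is 12.6 kcal/mol at B3LYP-D3(BJ)/def2-SVP, 11.6 kcal/mol at B3LYP-D3(BJ)/6-31G(d), 19.3 kcal/mol at M06-2X/6-311+G(d,p), 22.1 kcal/mol at M06-2X/def2-TZVP and 19.2 kcal/mol at ωB97M-V/def2-TZVP. Measured against the level of the geometries, going from B3LYP-D3(BJ)/def2-SVP to M06-2X/6-311+G(d,p)//B3LYP-D3(BJ)/def2-SVP, in electronic energy in the gas phase, raises the barrier, counted from the separated molecules, by 6.7 kcal/mol. In the same comparison, going from B3LYP-D3(BJ)/def2-SVP to M06-2X/def2-TZVP//B3LYP-D3(BJ)/def2-SVP, in electronic energy in the gas phase, raises the barrier, counted from the separated molecules, by 9.5 kcal/mol.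

And where does the step lead? The path has a reaction energy that comes to -70.6 kcal/mol between the minima at the two ends of the path, in electronic energy at ωB97M-V/def2-TZVP//B3LYP-D3(BJ)/def2-SVP in the gas phase. The same path also has a reaction energy that comes to -69.3 kcal/mol between the minima at the two ends of the path, in electronic energy at B3LYP-D3(BJ)/def2-SVP in the gas phase. The step has a reaction energy that comes to -76.5 kcal/mol between the separate, relaxed molecules of the two sides, in electronic energy at ωB97M-V/def2-TZVP//B3LYP-D3(BJ)/def2-SVP in the gas phase.

The blind forecast of -62.0 kcal/mol for the reaction energy in electronic energy between the separate, relaxed molecules of the two sides at ωB97M-V/def2-TZVP//B3LYP-D3(BJ)/def2-SVP in the gas phase came out 14.5 kcal/mol too high.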